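Let us start from what is drawn. In `[H]/[N:7]=[C:8](\N)C[NH:2][CH2:10][OH:5]` the carbon C10 carries the hydrogen H10, the hydroxyl oxygen O5 with its hydrogen H5, and the amine nitrogen N2. One methylene group beyond N2 stands C8, which is doubly bonded to the imine nitrogen N7 and also bears an amino group. In the product `N[CH:8](C[NH:2][CH:10]=[O:5])[NH2:7]` both hydrogens have changed places.

We can read the bookkeeping off the two drawings. C10-H10 breaks and C8-H10 forms. O5-H5 breaks and N7-H5 forms. C10-O5 rises to a double bond, and C8-N7 drops to a single bond. At the saddle point six of the seven named atoms form a ring, and N2 is the labelled atom that stands outside it.

The saddle point and the minima on both sides of it come from one optimisation, and the two remaining levels are single points on those structures. What does the barrier of this double hydrogen transfer come to, and by how much does the number differ when we go to another level?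

We need a convention here: what follows is electronic energy at B3LYP-D3(BJ)/def2-SVP in the gas phase wherever nothing else is named, with each barrier counted from the minimum at the reactant end of the path.

We take the shifts one level at a time. For the M06-2X single points the calculation finds that, in electronic energy in the gas phase, the change from B3LYP-D3(BJ)/def2-SVP to M06-2X/def2-TZVP//B3LYP-D3(BJ)/def2-SVP raises the barrier, counted from the minimum at the reactant end of the path, by 5.7 kcal/mol. For the ωB97M-V single points, in electronic energy in the gas phase, the change from B3LYP-D3(BJ)/def2-SVP to ωB97M-V/def2-TZVP//B3LYP-D3(BJ)/def2-SVP raises the barrier, counted from the minimum at the reactant end of the path, by 3.3 kcal/mol.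

Now the barriers themselves, in the same order of levels: with the saddle point and the minima on both sides kept as optimised at B3LYP-D3(BJ)/def2-SVP, the barrier in electronic energy above the minimum at the reactant end of the path in the gas phase comes to 40.0 kcal/mol at B3LYP-D3(BJ)/def2-SVP, 45.7 kcal/mol at M06-2X/def2-TZVP and 43.3 kcal/mol at ωB97M-V/def2-TZVP.

That leaves the energy between the two ends of the path. At the geometry's own level we get a reaction energy of -14.2 kcal/mol in electronic energy between the minima at the two ends of the path at B3LYP-D3(BJ)/def2-SVP in the gas phase. Next we write down a reaction energy of -13.4 kcal/mol in electronic energy between the minima at the two ends of the path at M06-2X/def2-TZVP//B3LYP-D3(BJ)/def2-SVP in the gas phase. The third entry on our board is a reaction energy of -14.8 kcal/mol in electronic energy between the minima at the two ends of the path at ωB97M-V/def2-TZVP//B3LYP-D3(BJ)/def2-SVP in the gas phase.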